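The reactant `[H]/N=C([CH:4]=[CH2:1])/[CH:8]=[CH:9]/[CH:3]=[O:7]` carries two unsaturated arms on a single imine carbon. One arm is a vinyl group, C4 bonded to the imine carbon and C1 as its terminal methylene end. The other arm is an enal chain: C8 is bonded to the imine carbon, C9 comes next, then the aldehyde carbon C3 and its oxygen O7. In the product `[H]/N=C1\[CH:4]2[CH2:1][O:7][CH:3]=[CH:9][CH:8]12` two new bonds are drawn. C8-C4 forms and closes a three-membered ring that includes the imine carbon. C1-O7 forms and closes a six-membered ring containing oxygen. Within the arms, C4-C1 drops to a single bond, C3-O7 drops to a single bond, C8-C9 drops to a single bond, and C3-C9 rises to a double bond. The six reacting atoms make up the ring of the transition state, and the imine nitrogen stays outside it.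

The forecaster reasoned that C4 and C8 stand close across the one-atom tether. It reasoned further that the carbon-carbon bond of a cycloaddition with an oxygen-bearing diene should run ahead of the carbon-oxygen bond. From this it expected C8-C4 to change before C1-O7, with the oxygen end expected to close only beyond the saddle point. The path would then run in two stages through one transition state. The forecaster argued that the enal and the imine would lose conjugation when the small ring closes, and that the product should lie above the reactant. It concluded that the transition state should be late. The forecaster thought that the price of the three-membered ring and of the lost conjugation should put the barrier above that of an ordinary tethered cycloaddition.

Two conventions are needed to follow the path: energies are given in electronic energy at B3LYP-D3(BJ)/def2-SVP in the gas phase, unless something else is named, and a barrier is counted from the minimum at the reactant end of the path, and by bond order is meant the Wiberg bond order in the IAO basis, by charge the IAO charge.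

The thing to look at on the way up is the pair of contacts that become bonds, one between the two carbons flanking the imine carbon, the other between the methylene end and the aldehyde oxygen. The calculation gives a point partway along: 49% into the stretch of the path in which the bonds change, the electronic energy at B3LYP-D3(BJ)/def2-SVP in the gas phase stands at 53.6 kcal/mol above the minimum at the reactant end of the path; C8-C4 is 2.05 Å long (bond order 0.26), C1-O7 is 2.16 Å long (0.21). Where does the top of the profile lie? According to the calculation, the transition state comes at 63% of the stretch of the path in which the bonds change. On the position of the saddle point: the blind forecast that the transition state would be late does not hold: judged by how far the bond changes have come, the transition state is central. For the height of the climb the calculation gives a barrier of 57.8 kcal/mol in electronic energy above the minimum at the reactant end of the path at B3LYP-D3(BJ)/def2-SVP in the gas phase. On the same geometries the second functional gives a barrier of 58.4 kcal/mol in electronic energy above the minimum at the reactant end of the path at ωB97M-V/def2-TZVP//B3LYP-D3(BJ)/def2-SVP in the gas phase. On the height: the blind forecast of 40.0 kcal/mol for the barrier in electronic energy above the minimum at the reactant end of the path at B3LYP-D3(BJ)/def2-SVP in the gas phase came out 17.8 kcal/mol too low.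

The next question concerns the two new bonds beyond the top, and where the bicyclic skeleton stands once both rings are closed. At the end of the stretch, 100% into the stretch of the path in which the bonds change, the electronic energy at B3LYP-D3(BJ)/def2-SVP in the gas phase stands at 31.6 kcal/mol above the minimum at the reactant end of the path; C8-C4 is 1.62 Å long (bond order 0.88), C1-O7 is 1.55 Å long (0.88). How are the two closures placed along the path? The calculation finds that C8-C4 reaches half of its change at 62% of the stretch of the path in which the bonds change, and that C1-O7 reaches half of its change at 67% of that stretch. On the sequence: the blind forecast that C8-C4 would change before C1-O7 along the path stays open: the calculation does not settle it. On the shape of the path: the forecast that the path would run in two stages does not hold: the path runs in one stage.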